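Six bonds have to change in `c1ccc(/[C:6](=[CH:7]/[CH:9]=[CH2:2])[CH:3]=[CH2:1])cc1>>c1ccc([C:6]2=[CH:3][CH2:1][CH2:2][CH:9]=[CH:7]2)cc1`: C2-C1, C3-C1, C6-C3, C7-C6, C9-C7 and C2-C9. The step drawn here, read from left to right, is a 6 pi electrocyclic ring closure. The reactant `[CH2:2]=[CH:9]/[CH:7]=[C:6](\[CH:3]=[CH2:1])c1ccccc1` is built on an open chain of six carbons, which runs C1, C3, C6, C7, C9, C2. Three double bonds lie along this chain, at C3-C1, C7-C6 and C2-C9, and the single bonds C6-C3 and C9-C7 stand between them. The two ends of the chain, C1 and C2, are methylene ends, each with two hydrogens and no other group. C3, C7 and C9 each bear one hydrogen. C6 bears the phenyl group, the one substituent on the chain. This group therefore sits on a reacting atom at an inner position of the chain, with C3 and C7 as its neighbours. The double bond C7-C6 is drawn with C3 and C9 cis to each other and with the phenyl group trans to C9.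

Reading across the arrow, C2-C1 forms, and this new bond joins the two ends of the chain. C3-C1, C7-C6 and C2-C9 each drop to a single bond. C6-C3 and C9-C7 each rise to a double bond. No bond is marked as breaking, and no hydrogen changes its carbon, so reactant and product are isomers. The product `[CH:9]1=[CH:7][C:6](c2ccccc2)=[CH:3][CH2:1][CH2:2]1` contains a six-membered carbocycle with two double bonds. Going round this ring, the atoms are C6, C3, C1, C2, C9 and C7. C1 and C2 are now neighbouring methylene groups in the ring. The phenyl group is still on C6, which is doubly bonded to C3 and singly bonded to C7. No bond of the phenyl ring is among the six that change.

Where on the path between these two structures does the saddle point lie? At B3LYP-D3(BJ)/def2-SVP in the gas phase: electronic energies, counted from the minimum at the reactant end of the path; a bond's progress is the share made of its change in Wiberg bond order between the path's two ends. 19.5 kcal/mol up to the saddle point, -25.7 kcal/mol from end to end of the path. The saddle point has C2-C1 at 2.26 Å (bond order 0.42). There the forming bond has come 41% of its way; in its class, 174 steps computed alike, the median is 40% and eight of ten lie between 37% and 41%: this step lies at the upper edge of that span. Halved at the median of their reaction energies, -22.7 kcal/mol, these steps show a median of 41% at the saddle points of the more downhill half and of 39% in the other half: in this class the two halves do not part clearly; this step is of the more downhill half. Its class beside two others computed alike, in the order of their median reaction energies; each gives that median and the median of how far the bonds have come at the saddle points: 1,461 steps of the kind a 1,3-dipolar cycloaddition of a nitrile oxide to an alkene: -34.6 kcal/mol, 26%; this step's own class, 174 steps: -22.7 kcal/mol, 40%; 49 steps of the kind a loss of carbon monoxide from a pyrrole-2,3-dione to an imidoylketene: +39.7 kcal/mol, 75%. At the more reliable ωB97M-V/def2-TZVP the median reaction energy for the 1,3-dipolar cycloaddition of a nitrile oxide to an alkene would be about -45 kcal/mol in place of -34.6 kcal/mol. At ωB97M-V/def2-TZVP the median reaction energy for the loss of carbon monoxide from a pyrrole-2,3-dione to an imidoylketene would be about +31 kcal/mol in place of +39.7 kcal/mol.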